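`C[C:2](C)=[O+:3][O-:7].C1CC1C[OH:1]>>C[C:2](C)([O:3][OH:7])[O:1]CC1CC1`

`C[C:2](C)=[O+:3][O-:7].Fc1c(F)c(F)c(C[OH:1])c(F)c1F>>C[C:2](C)([O:3][OH:7])[O:1]Cc1c(F)c(F)c(F)c(F)c1F`

One class holds both reactions shown: taken from left to right as drawn, either one is an addition of the O-H bond of a single water or alcohol molecule across a carbonyl oxide, computed in the gas phase.

One group is swapped between these two drawings: the alcohol carries a cyclopropyl ring in the cyclopropyl member and a pentafluorophenyl ring in the pentafluorophenyl member. On the left of each arrow stand two separate molecules. One is the carbonyl oxide, with two methyl groups on C2, a double bond from C2 to O3, a formal plus charge on O3 and a formal minus charge on O7. The other is the alcohol, whose hydroxyl is made up of O1 and H1. On the right stands one molecule, and the formal charges are gone. Two bonds are new there: C2-O1 forms, joining the alcohol oxygen to the carbon of the carbonyl oxide, and O7-H1 forms, giving a hydroperoxide end. O1-H1 breaks, and C2-O3 drops to a single bond. All of this is the same in both members. The changed group is on none of these atoms. It is bonded to a methylene carbon, and that methylene carbon is bonded to O1, on both sides of the arrow: the group stands one carbon away from O1. In the cyclopropyl member the point of attachment is a carbon of a three-membered ring. In the pentafluorophenyl member it is a carbon of a six-membered ring, whose remaining five ring carbons each bear a fluorine.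

For both members the reaction energy is taken between the separate, relaxed molecules of the two sides, right-hand side less left-hand side; the structures of reactants and products were optimised once, in the gas phase, and both media use them; which member has the lower, that is the more negative, reaction energy is said only for differences above 1.0 kcal/mol; the four reaction energies are electronic energies, computed at B3LYP-D3(BJ)/def2-SVP.

In the gas phase the cyclopropyl member shows a reaction energy of -43.5 kcal/mol, the pentafluorophenyl member one of -45.0 kcal/mol: the pentafluorophenyl member is lower in reaction energy by 1.5 kcal/mol.

For the reaction energy in a conductor-like polarizable continuum model of toluene the calculation returns -39.5 kcal/mol for the cyclopropyl member and -40.9 kcal/mol for the pentafluorophenyl member; the pentafluorophenyl member's reaction energy is the lower of the two, by 1.4 kcal/mol.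

Subtracting the cyclopropyl member's reaction energy from the pentafluorophenyl member's gives the energy of a formal exchange: the pentafluorophenyl member's reaction forwards, the cyclopropyl member's backwards.

As the medium changes, the cyclopropyl member's reaction energy shifts by +4.0 kcal/mol, the pentafluorophenyl member's by +4.1 kcal/mol; that takes the difference from -1.5 kcal/mol to -1.4 kcal/mol: a change of 0.1 kcal/mol.

In this class, where 132 pairs of 95 reactions are counted, signs aside, the median is 3.6 kcal/mol for a reaction energy's shift and 0.3 kcal/mol for a difference's change, and 0.7 kcal/mol bounds the change in eight pairs out of ten; a lower member can be named in the gas phase in 87 pairs: in the conductor-like model of toluene the same member is lower in 81, the other in none, and the call is too close in 6; this pair was itself counted.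

If the pair is a new one of this class, carry the difference in the gas phase over unchanged; eight times out of ten the difference in the conductor-like model of toluene lies within 0.7 kcal/mol of that; the ranking is kept in 81 of 87 ranked pairs; single reaction energies are shifted at least twice as much, 3.6 kcal/mol against 0.3 kcal/mol in the median; the counts compare one setting with the other and give no verdict on the continuum model.

Held against that rule, this pair's difference changes by 0.1 kcal/mol, within the rule's 0.7 kcal/mol; the pentafluorophenyl member stays the lower member, in the gas phase and in the conductor-like model of toluene.

How often such an estimate holds was counted on some computed cases of the class; for further cases it may hold less often.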